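Looking at `[C@@H]1(O[C@@H](n2c3ncnc(N)c3n[c:9]2[CH:6]=[CH2:7])CC1)CO.C[N:1]([CH2:5])C>>[C@H]1(CO)O[C@H](CC1)n1c2ncnc(c2n[c:9]1[CH:6][CH2:7][CH2:5][N:1](C)C)N`, the forecaster thought of the lone pair on N1, which should raise the energy of the singly occupied orbital on C5 and make the radical strongly nucleophilic. What happens here is an attack of a carbon radical at the unsubstituted end of a vinyl arene.

The substrate is a fused pair of rings, one five-membered and one six-membered. An amino group stands on the six-membered ring, and a ring nitrogen bears an oxygen-containing five-membered ring with a hydroxymethyl group. The vinyl group stands on C9, which lies between two ring nitrogens. In the drawn product C5 is bonded to C7 and the unpaired electron is placed on C6. C7-C5 is the one bond that forms, and C7-C6 turns into a single bond.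

The forecaster reasoned that the electron-poor ring system would make the alkene a moderately good acceptor, much like a vinyl pyridine or an acrylate. The amino group should give some density back, but the polar match should stay favourable. The forecaster expected the unsubstituted end of the alkene to be open to attack. The radical formed at C6 should be delocalised into the heterocycle, and the step should be clearly exothermic. The forecaster inferred an early transition state with a long forming bond. The forecaster pictured the two partners bound only by weak dispersion and stacking contacts, and perhaps by a weak contact with the hydroxyl group or the ring nitrogens. It reasoned that reaching a more ordered transition state would cost some entropy on top of the electronic barrier. The forecaster concluded that the free-energy barrier would combine those two contributions, and it expected C7-C5 to have a length typical of early additions of stabilised alkyl radicals to conjugated alkenes.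

For the energies that come next, the measure is gas-phase free energy (298 K and 1 atm, low modes after Grimme), from the two partners' complex. Both geometries and energies are those of OrbMol v2, a neural network potential.

How high is the climb? For attack of C5 on C7, the computation finds a barrier of 6.0 kcal/mol. The blind forecast of 7.0 kcal/mol for the barrier lies 1.0 kcal/mol over the calculated value. The step also comes with a reaction energy of -19.8 kcal/mol, between the minima at either end. Just one starting conformer and arrangement of the partners was followed.

What do the bonds around the reacting centres look like? Across the three structures, the vinyl group shows C7-C6 measuring 1.33 Å at the reactant end, C7-C6 measuring 1.36 Å at the saddle point and C7-C6 measuring 1.49 Å at the path's product end. The link between the vinyl group and the ring has a C6-C9 distance of 1.46 Å at the path's reactant end, C6-C9 measuring 1.44 Å at the saddle and C6-C9 measuring 1.39 Å at the product end of the path. Within the dimethylaminomethyl radical, the optimised structures give N1-C5 of length 1.37 Å at the reactant end, N1-C5 measuring 1.35 Å in the transition structure and N1-C5 measuring 1.45 Å at the path's product end. The new bond itself shows C7-C5 measuring 1.53 Å at the product end of the path and C7-C5 measuring 2.35 Å at the transition state. The guess of 2.33 Å for C7-C5 is 0.02 Å shorter than the calculated value. The potential imitates ωB97M-V with def2-TZVPD.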